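Start with the groups on the reacting atoms. In `C/[N+:1]([CH2-:4])=[CH:7]/C#N` a positively charged N1 carries a methyl group and stands between two carbons: C4, a methylene end drawn with a negative charge, and C7, which bears one hydrogen and a cyano group. In `C[C:8]#[C:2]Br` the triple bond joins C8, which carries a methyl group, to C2, which carries bromine.

Which bonds must change to reach `C[N:1]1[CH2:4][C:8](C)=[C:2](Br)[C@H:7]1C#N`? C7-C2 forms, and C4-C8 forms. These two new bonds link the three-atom chain C4, N1, C7 to the two alkyne carbons, so the product holds a five-membered ring. In that ring the cyano-bearing C7 stands next to the bromine-bearing C2, and the methylene C4 next to the methyl-bearing C8. C2-C8 drops to a double bond, and N1-C7 drops to a single bond. The formal charges on N1 and C4 are gone in the product as drawn.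

Where do the geometries come from? The saddle point and the minima on both sides of it were optimised at B3LYP-D3(BJ)/def2-SVP in the gas phase. Three other levels then give energies as single points on those same structures.

What is open, then? How does the barrier of this step differ when the basis set is exchanged, and how when the other functional is taken with the geometry's own basis set? How high is the barrier at each of these levels?

An energy needs its convention before it can be read: unless something else is named, an energy here is an electronic energy at B3LYP-D3(BJ)/def2-SVP in the gas phase, and a barrier is counted from the separated molecules.

What does the exchange of basis set do? For one of the two, in electronic energy in the gas phase, the change from B3LYP-D3(BJ)/def2-SVP to B3LYP-D3(BJ)/6-31G(d)//B3LYP-D3(BJ)/def2-SVP lowers the barrier, counted from the separated molecules, by 1.6 kcal/mol.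

And for the triple-zeta set? Here, in electronic energy in the gas phase, the change from B3LYP-D3(BJ)/def2-SVP to B3LYP-D3(BJ)/def2-TZVP//B3LYP-D3(BJ)/def2-SVP raises the barrier, counted from the separated molecules, by 2.1 kcal/mol.

What happens with the other functional? The calculation finds that in electronic energy in the gas phase, the change from B3LYP-D3(BJ)/def2-SVP to PBE0-D3(BJ)/def2-SVP//B3LYP-D3(BJ)/def2-SVP moves the barrier, counted from the separated molecules, by 0.4 kcal/mol, which counts as about the same.

How high, then, is the barrier itself at each of the four levels? Taken in the same order of levels, the barrier in electronic energy above the separated molecules in the gas phase, always with the saddle point and the minima on both sides as optimised at B3LYP-D3(BJ)/def2-SVP, comes to 2.7 kcal/mol at B3LYP-D3(BJ)/def2-SVP, 1.1 kcal/mol at B3LYP-D3(BJ)/6-31G(d), 4.8 kcal/mol at B3LYP-D3(BJ)/def2-TZVP and 2.3 kcal/mol at PBE0-D3(BJ)/def2-SVP.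

What about the energy of the ring closure as a whole? At the geometry's own level the step has a reaction energy of -77.4 kcal/mol in electronic energy between the separate, relaxed molecules of the two sides at B3LYP-D3(BJ)/def2-SVP in the gas phase. The two other basis sets yield a reaction energy of -81.1 kcal/mol in electronic energy between the separate, relaxed molecules of the two sides at B3LYP-D3(BJ)/6-31G(d)//B3LYP-D3(BJ)/def2-SVP in the gas phase and a reaction energy of -71.3 kcal/mol in electronic energy between the separate, relaxed molecules of the two sides at B3LYP-D3(BJ)/def2-TZVP//B3LYP-D3(BJ)/def2-SVP in the gas phase. With the remaining level the computed value is a reaction energy of -86.7 kcal/mol in electronic energy between the separate, relaxed molecules of the two sides at PBE0-D3(BJ)/def2-SVP//B3LYP-D3(BJ)/def2-SVP in the gas phase.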